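Question: given `Fc1ccccc1[C:6]#[N+:2][CH2-:7].Fc1cc(F)cc([C:4]#[N:9])c1>>Fc1cc(F)cc([C:4]2=[N:9][CH2:7][N:2]=[C:6]2c2ccccc2F)c1`, which bonds change, where on the path does the transition state lie, and how high is the barrier?

Answer: Two bonds have to be made, C6-C4 and C7-N9, and the drawing marks none as broken. Both new bonds join one partner to the other. One partner, `[CH2-:7][N+:2]#[C:6]c1ccccc1F`, offers a row of three reacting atoms: C6, N2 and C7. C6 carries a phenyl ring with one fluorine next to the point of attachment, and it is triply bonded to N2. N2 bears a positive formal charge. C7 is a methylene end with a negative formal charge, singly bonded to N2. The other partner, `[N:9]#[C:4]c1cc(F)cc(F)c1`, brings a cyano group: C4 is attached to a phenyl ring with fluorine at both meta positions, and N9 is the terminal nitrogen. C4 is the carbon that meets C6, and N9 is the nitrogen that meets C7.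

The product, `Fc1cc(F)cc([C:4]2=[N:9][CH2:7][N:2]=[C:6]2c2ccccc2F)c1`, holds a five-membered ring. Going round that ring, the atoms are C4, N9, C7, N2 and C6, and C6 is joined back to C4. The ring is closed by C6-C4 on one side and C7-N9 on the other. As drawn, C4-N9 and C6-N2 are triple in the partners and double in the product, and C7-N2 is single on both sides.

As drawn, from left to right, this step is a 1,3-dipolar cycloaddition of a nitrile ylide to a cyano group. The path runs in one stage.

Bond orders enter below, and bond orders are Wiberg bond orders in the IAO basis. Energies enter too. The setting, unless another is named: electronic energy, B3LYP-D3(BJ)/def2-SVP, the gas phase, with a barrier measured from the complex of the two partners.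

Along the path, the two distances to read are C6-C4 and C7-N9. Once 1% of the stretch of the path in which the bonds change lies behind, the electronic energy at B3LYP-D3(BJ)/def2-SVP in the gas phase has come to 10.0 kcal/mol above the complex of the two partners; C6-C4 measures 2.63 Å (bond order 0.06), C7-N9 measures 2.77 Å (0.05).

Where does the transition state lie? The transition state is reached at 38% of the stretch of the path in which the bonds change.

What do C6-C4 and C7-N9 look like at that point? Once 38% of the stretch of the path in which the bonds change lies behind, the electronic energy at B3LYP-D3(BJ)/def2-SVP in the gas phase has come to 14.8 kcal/mol above the complex of the two partners; C6-C4 measures 2.24 Å (bond order 0.26), C7-N9 measures 2.35 Å (0.23).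

How high is the barrier? The climb comes out as a barrier of 14.8 kcal/mol in electronic energy above the complex of the two partners at B3LYP-D3(BJ)/def2-SVP in the gas phase. A second level of theory gives a barrier of 15.7 kcal/mol in electronic energy above the complex of the two partners at ωB97M-V/def2-TZVP//B3LYP-D3(BJ)/def2-SVP in the gas phase.

How far have the two forming bonds come at the transition state? The two forming bonds have made 24% of their change in bond order at the transition state, on average: by that measure (under 40% early, over 60% late) it is early; where it lies on the way, in per cent of the stretch, is another measure.

Beyond the saddle point, the atoms to look at remain C6, C4, C7 and N9. Once 97% of the stretch of the path in which the bonds change lies behind, the electronic energy at B3LYP-D3(BJ)/def2-SVP in the gas phase has come to 36.0 kcal/mol below the complex of the two partners; C6-C4 measures 1.60 Å (bond order 0.95), C7-N9 measures 1.55 Å (0.96).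

The point at 97% of that stretch is not the path's end: its energy stands 12.8 kcal/mol above the minimum at the product end of the path. The calculation gives a -48.8 kcal/mol reaction energy in electronic energy between the minima at the two ends of the path at B3LYP-D3(BJ)/def2-SVP in the gas phase.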